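Which bonds have to be made and broken is read from the labelled reaction `CC(=O)c1cccc([C:3]#[N+:4][S-:5])c1.[CH2:6]=[CH2:9]>>CC(=O)c1cccc([C:3]2=[N:4][S:5][CH2:9][CH2:6]2)c1`. The step drawn here, read from left to right, is a 1,3-dipolar cycloaddition of a nitrile sulfide to an alkene. Two bonds form, C3-C6 and S5-C9, and none breaks. One reactant is a benzene ring with two substituents meta to each other: an acetyl group and the nitrile sulfide unit, attached through C3. In that unit C3 is triply bonded to N4, N4 carries a formal positive charge, and S5, the terminal atom, carries a formal negative charge. The other reactant is ethene, whose carbons C6 and C9 are methylene ends joined by a double bond, with no substituent on either. C6 attaches to C3 and C9 to S5, which closes a five-membered ring of C3, N4, S5, C9 and C6. C3-N4 is drawn as a double bond in the product, and C6-C9 drops to a single bond. N4 and S5 carry no formal charge in the product, where S5 has the two neighbours N4 and C9. One level serves throughout, B3LYP-D3(BJ)/def2-SVP, and the energies are electronic; every structure stays as optimised in the gas phase; a solvent model changes the energy alone; the zero of every barrier is the separated molecules. From the gas phase to a conductor-like polarizable continuum model of acetonitrile this step's barrier goes from 3.5 kcal/mol to 5.8 kcal/mol, and the shift is +2.3 kcal/mol. In the class as counted, 570 steps, eight of ten shifts lie from +1.7 kcal/mol to +4.4 kcal/mol, around a median of +2.6 kcal/mol; this step belongs to those counted and lies within that span. As for a further step of this class, add 2.6 kcal/mol to its barrier in the gas phase to estimate the one in the conductor-like model of acetonitrile, plus or minus 1.8 kcal/mol, the span's greatest distance from the median; the margin speaks of the shift alone and leaves open whether the continuum model is right; with 1.8 kcal/mol of margin on 2.6 kcal/mol, eight cases of ten share the sign of the shift, while its size runs from +1.7 kcal/mol to +4.4 kcal/mol. For the step at hand, 3.5 kcal/mol plus 2.6 kcal/mol gives 6.1 kcal/mol; the barrier computed in the conductor-like model of acetonitrile is 5.8 kcal/mol, and that leaves 0.3 kcal/mol, inside the margin; without the 2.6 kcal/mol of the rule the gap is 2.3 kcal/mol.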